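Notes to self on this one. The forecaster could see the drawn structures and the list of bonds that change, and it saw no number from the calculation. The step as drawn: `Br[c:1]1c[c:4](Br)[c:8](C(c2c(oc3ccccc23)CC)=O)[cH:7][c:6]1[O:11][CH2:12][CH:10]=[CH2:9]>>o1c2c(c(C(=O)[C:8]3=[C:4](Br)C=[C:1](Br)[C:6]([C@H:7]3[CH2:9][CH:10]=[CH2:12])=[O:11])c1CC)cccc2`

What happens here is a Claisen shift of an allyl aryl ether.

Reading the reactant: C6 carries O11, and O11 carries the allyl chain C12, C10, C9, with the terminal double bond at C9-C10. C7 is the ring carbon between C6 and C8 and bears a hydrogen. C1 and C4 each bear a bromine. C8 bears the ketone, whose other side is a benzofuran ring with an ethyl group. As drawn, C9-C7 forms and C12-O11 breaks. In the product C7 bears its hydrogen and the allyl chain, now bound through C9, and C6 is a carbonyl carbon. O11-C6 becomes a double bond, C10-C12 turns into a double bond, and C9-C10 becomes single. In the ring, C8-C4 gains double-bond character, while C6-C7, C7-C8 and C6-C1 each drop to a single bond.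

The forecaster reasoned that the ring would give up its aromatic character, and it judged the barrier to be set by that loss. It reasoned that the parent phenyl allyl ether should set the scale. The substituents were expected to change that scale only slightly. The forecaster argued that the ketone on C8 could twist out of the ring plane and limit the cost of bonding at C7. It thought that the same ketone would slightly favour bond formation at C7 by its pull on electrons. The bromines ortho and para to the oxygen were expected to weaken the ether bond slightly. The forecaster concluded that these effects should roughly cancel or lower the barrier slightly. For the geometry the forecaster pictured a loose, fairly synchronous saddle point with both partial bonds stretched. It expected C12-O11 to be stretched substantially because O11 would be becoming a carbonyl oxygen. It expected C9-C7 to be a little longer since the ring carbon should resist engagement.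

Barriers count from the minimum on the reactant side, as gas-phase electronic energy.

Energies and geometries are those of OrbMol v2, which is a neural network potential.

Now the height of the climb. The step comes out with a barrier of 33.5 kcal/mol. The blind forecast of 35.0 kcal/mol for the barrier was 1.5 kcal/mol too high. The two sides of the step differ by an 8.2 kcal/mol reaction energy from the first minimum to the last. A single initial conformer stands behind the barrier.

On to the bonds. The Wiberg bond orders were taken from GFN2-xTB. The ring carries a bond order of 1.19 for C6-C7 in the transition state, a bond order of 1.23 for C7-C8 and a bond order of 1.15 for C6-C1. Beside these stands a bond order of 1.50 for C8-C4. The new carbonyl has a bond order of 1.47 for O11-C6. The allyl chain has a bond order of 1.50 for C10-C12 and a bond order of 1.45 for C9-C10. For the breaking and forming bonds themselves, the computation shows a bond order of 0.29 for C12-O11 and a bond order of 0.35 for C9-C7.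

Then the distances. Take the ether bond: the reactant shows C12-O11 at 1.44 Å at the path's start. The computed geometry has C12-O11 of length 2.11 Å at the saddle point, and the forecast of 2.15 Å for C12-O11 turned out 0.04 Å too long. Now the new bond: the product shows C9-C7 at 1.56 Å in the path's last minimum. Set beside it stands a C9-C7 distance of 2.16 Å in the transition structure, and the forecast of 2.30 Å for C9-C7 proved 0.14 Å too long. The potential was trained to match ωB97M-V with def2-TZVPD. A fit to DFT on steps of this kind lowered the energy of the saddle point by three tenths of a kcal/mol.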